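Read the two partners as drawn: `C1(CC(N(CCC[C:8]#[CH:6])CC1)=O)=O.c1(ccc(cc1)[N:7]=[N+:1]=[N-:2])OC>>C1(=O)CC(CCN1CCC[c:8]1[n:2][n:1][n:7](-c2ccc(cc2)OC)[cH:6]1)=O`. C6 is the end carbon of the alkyne and bears only hydrogen. C8 carries a chain of three methylene groups that runs to the ring nitrogen of the substrate, and that ring holds the two carbonyl groups. In the anisyl azide, N7 sits directly on the benzene ring, which has a methoxy group opposite it. N1 stands in the middle of the azide and N2 at its other end.

This is a cycloaddition of an azide to a terminal alkyne that gives the 1,4-triazole. In the product C6-N7 and C8-N2 are new bonds, and the triazole ring bears the anisyl group on N7 and the chain on C8.

The forecaster saw the drawings, the changing bonds, the method and the questions, and no number. The forecaster reasoned that the main cost would be distortion, with the azide bending from linear and the alkyne bending at both carbons. The forecaster judged that the alkyne would be a poor acceptor, so that the methoxy group should give only a marginal gain. It thought that dispersion and the aryl group might trim the barrier slightly. The forecaster expected the bond at the terminal nitrogen N2 to be the shorter one, because N2 should carry the larger orbital coefficient. It reasoned that C6-N7 would be the longer one because the lone pair of N7 would be partly delocalized into the ring. It thought that the chain on C8 would narrow that difference a little. The source of the structures and energies is a neural network potential named OrbMol v2. The potential imitates ωB97M-V/def2-TZVPD. Geometries and energies both carry a correction from a small network trained on like steps at the potential's target DFT level.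

Now the transition state. C6-N7 at the transition state, 2.15 Å, and C8-N2, 2.15 Å, are about the same. The blind forecast of 2.22 Å for C6-N7 in the transition state was 0.07 Å too long. The forecast of 2.07 Å for C8-N2 was 0.08 Å too short. The product has C6-N7 measuring 1.35 Å in the path's last minimum and a C8-N2 distance of 1.36 Å in the path's last minimum.

The charges and the Wiberg bond orders stem from GFN2-xTB. How far have the bonds changed at the saddle point? The two new contacts show C6-N7 with a bond order of 0.24 at the transition state and C8-N2 with a bond order of 0.26. Within the partners the same structure has C6-C8 with a bond order of 2.58, N7-N1 with a bond order of 1.45 and N1-N2 with a bond order of 2.06.

What remains is the energy. The scale is gas-phase electronic energy, from the isolated molecules. The reactants face a 17.1 kcal/mol barrier. The blind guess of 20.0 kcal/mol for the barrier turned out 2.9 kcal/mol too high. For the whole step, the computation gives a reaction energy of -76.7 kcal/mol, between the separated, relaxed molecules of the two sides. The path began from one initial conformer.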